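Notes to self on the ring closure `C/[C:9](=[N:8]\N)[C:4](N)=[C:7]=N>>[H]/N=[C:7]1/[N:8](N)[C:9](C)=[C:4]1N`. Reading the reactant `C/[C:9](=[N:8]\N)[C:4](N)=[C:7]=N` as drawn: C9 carries a methyl group and is doubly bonded to N8, and N8 carries an amino group. C9 is singly bonded to C4. C4 carries an amino group of its own and is doubly bonded to C7, which in turn is doubly bonded to a terminal nitrogen with one hydrogen. So the chain N8, C9, C4, C7 holds two double bonds with a single bond between them, plus a cumulated carbon-nitrogen double bond hanging off the C7 end.

In the product `[H]/N=[C:7]1/[N:8](N)[C:9](C)=[C:4]1N` the ends of that chain are joined. N8-C7 forms. C4-C7 drops to a single bond. C9-C4 rises to a double bond. C9-N8 drops to a single bond. The outer double bond from C7 to nitrogen stays as drawn, and so do the methyl group and the amino groups. At the saddle point the reacting atoms form a ring of four atoms.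

The saddle point and the minima on both sides were optimised at B3LYP-D3(BJ)/def2-SVP in the gas phase; the other levels are single points on those geometries. For the bookkeeping: unless something else is named, an energy here is an electronic energy at B3LYP-D3(BJ)/def2-SVP in the gas phase, and a barrier is counted from the minimum at the reactant end of the path.

Questions I want answered. How high is the barrier for closing this ring? How much does that number move when the dispersion term is taken off? How much does it move at the other level with the other basis set? Where does the product end lie relative to the reactant end at each level?

Shifts come ahead of the absolute values. On the dispersion term the calculation gives this result: at B3LYP-D3(BJ)/def2-SVP, in electronic energy, the D3(BJ) dispersion term moves the barrier, counted from the minimum at the reactant end of the path, by 0.1 kcal/mol, which counts as about the same. For the change of level, the calculation finds that going from B3LYP-D3(BJ)/def2-SVP to ωB97M-V/def2-TZVP//B3LYP-D3(BJ)/def2-SVP, in electronic energy in the gas phase, moves the barrier, counted from the minimum at the reactant end of the path, by 0.7 kcal/mol, which counts as about the same.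

Now the barriers themselves: the calculation finds that with the saddle point and the minima on both sides kept as optimised at B3LYP-D3(BJ)/def2-SVP, the barrier in electronic energy above the minimum at the reactant end of the path in the gas phase comes to 21.3 kcal/mol at B3LYP-D3(BJ)/def2-SVP, 21.2 kcal/mol at B3LYP/def2-SVP and 22.0 kcal/mol at ωB97M-V/def2-TZVP.

Reaction energies get their own paragraph. At the geometry's own level the calculation gives a reaction energy in electronic energy between the minima at the two ends of the path at B3LYP-D3(BJ)/def2-SVP in the gas phase that comes to 3.1 kcal/mol. Next the calculation gives a reaction energy in electronic energy between the minima at the two ends of the path at B3LYP/def2-SVP//B3LYP-D3(BJ)/def2-SVP in the gas phase that comes to 2.8 kcal/mol. The third value from the calculation is a reaction energy in electronic energy between the minima at the two ends of the path at ωB97M-V/def2-TZVP//B3LYP-D3(BJ)/def2-SVP in the gas phase that comes to -0.4 kcal/mol.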